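Which bonds change in `CC1(C)C[CH:2](C)[C:9]1(O)[OH:6]>>CC(C)(C[CH2:2]C)[C:9](O)=[O:6]`, and what does the barrier of this step come to?

The bonds to be made and broken are these: C2-H6 forms, O6-H6 breaks and C2-C9 breaks. C9-O6 rises to a double bond. A class means here the same pattern of bonds that form, break or change their order, between the same elements; its members are steps of two public data sets, computed anew.

Start with the reactant, a cyclobutane with four carbons in its ring and no formal charge. C9 is one of those ring carbons, and it carries two hydroxyl groups, which makes the molecule a geminal diol. One of these groups is O6 with H6 on it; the other has an unlabelled oxygen. C9 has four single bonds as drawn: to its two oxygens and to its two ring neighbours. One neighbour is C2, which bears a methyl group and a hydrogen. The other neighbour is an unlabelled ring carbon with two methyl groups. A methylene group completes the ring, joined to C2 and to the carbon with the two methyl groups.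

In this step H6 passes from O6 to C2, and the same step opens the ring. At the saddle point the reacting atoms form a ring of four atoms: C2, C9, O6 and H6.

The product is an open-chain carboxylic acid. C9 is its carboxyl carbon, with O6 as the doubly bonded oxygen, and it stays attached to the carbon with the two methyl groups. C2 now bears two hydrogens, the former H6 among them, and belongs to a propyl chain on that same carbon.

Barriers from the minimum at the reactant end of the path, in electronic energy, in the gas phase, on geometries optimised at B3LYP-D3(BJ)/def2-SVP. This step's barrier is 64.0 kcal/mol at B3LYP/def2-SVP and 63.9 kcal/mol at B3LYP-D3(BJ)/def2-SVP: it moves by -0.1 kcal/mol. For that change the class's median is 0.0 kcal/mol over 194 steps computed alike; eight of ten lie between -0.4 kcal/mol and +0.4 kcal/mol; this step lies inside that span. Between B3LYP/def2-SVP and B3LYP-D3(BJ)/def2-SVP the class's median move is small, 0.0 kcal/mol: on a next step of this class computed alike it is the allowance that counts: 0.4 kcal/mol around the barrier at B3LYP/def2-SVP with the median added, as in eight of ten or more of these steps. On this step itself 64.0 kcal/mol with the median added gives 64.0 kcal/mol, 0.1 kcal/mol from the 63.9 kcal/mol at B3LYP-D3(BJ)/def2-SVP: within that allowance; taken as it is, the barrier at B3LYP/def2-SVP misses that at B3LYP-D3(BJ)/def2-SVP by 0.1 kcal/mol; this step is itself among the 194 steps counted.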